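Let us start with `C[C:4](/N=[CH:9]\[C:6](C)=O)=[O:8]` and simply read what hangs where. C9 is the imine carbon: it carries one hydrogen, is doubly bonded to the nitrogen, and is singly bonded to C6. C6 is an acetyl carbon, with a methyl group and a carbonyl oxygen of its own. On the other side of the nitrogen sits C4, again a carbonyl carbon with a methyl group, and its oxygen is O8. You have, then, two acetyl groups, one on each end of the carbon-nitrogen double bond.

Now look at the product, `C[C:4]1([O:8][C:6](C)=O)N=[CH:9]1`. What has happened to the acetyl group of C6? It has left C9 and sits on O8, as an ester. That takes two events: C6-C9 breaks and C6-O8 forms. And what has C9 done with the valence it got back? It has bonded to C4: C4-C9 forms, and with the nitrogen this closes a three-membered ring as drawn. C4 can no longer keep its carbonyl group, so C4-O8 drops to a single bond. Count for yourself: two bonds form, one breaks.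

At the saddle point the reacting atoms C4, O8, C6 and C9 form a ring of four atoms. The structures of that saddle point and of the minima on both sides were optimised at B3LYP-D3(BJ)/def2-SVP; all other levels are single points on those structures.

Which questions are open? How high is the barrier of this acyl shift? How does the number come out at each of the other levels? And what does the step cost from minimum to minimum?

Before any energy, the convention: the level is B3LYP-D3(BJ)/def2-SVP in the gas phase and the energies are given in electronic energy, unless something else is named; a barrier is counted from the minimum at the reactant end of the path.

For the height of the saddle point, keeping the structures of the saddle point and of the minima on both sides as B3LYP-D3(BJ)/def2-SVP gave them, the barrier in electronic energy above the minimum at the reactant end of the path in the gas phase is 76.3 kcal/mol at B3LYP-D3(BJ)/def2-SVP, 75.7 kcal/mol at B3LYP/def2-SVP, 73.2 kcal/mol at M06-2X/def2-TZVP and 72.3 kcal/mol at ωB97M-V/def2-TZVP.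

Now the two ends of the path. With the geometry's own level the calculation finds a reaction energy in electronic energy between the minima at the two ends of the path at B3LYP-D3(BJ)/def2-SVP in the gas phase that comes to 31.0 kcal/mol. Leave the dispersion term out and you get a reaction energy in electronic energy between the minima at the two ends of the path at B3LYP/def2-SVP//B3LYP-D3(BJ)/def2-SVP in the gas phase that comes to 30.6 kcal/mol. The next level yields a reaction energy in electronic energy between the minima at the two ends of the path at M06-2X/def2-TZVP//B3LYP-D3(BJ)/def2-SVP in the gas phase that comes to 23.4 kcal/mol. The fourth one has a reaction energy in electronic energy between the minima at the two ends of the path at ωB97M-V/def2-TZVP//B3LYP-D3(BJ)/def2-SVP in the gas phase that comes to 26.2 kcal/mol.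

What remains are the shifts of the barrier against the geometry's own level, in the same order. As for the dispersion term, at B3LYP-D3(BJ)/def2-SVP, in electronic energy, the D3(BJ) dispersion term moves the barrier, counted from the minimum at the reactant end of the path, by 0.6 kcal/mol, which counts as about the same. Then, going from B3LYP-D3(BJ)/def2-SVP to M06-2X/def2-TZVP//B3LYP-D3(BJ)/def2-SVP, in electronic energy in the gas phase, lowers the barrier, counted from the minimum at the reactant end of the path, by 3.0 kcal/mol. Finally, going from B3LYP-D3(BJ)/def2-SVP to ωB97M-V/def2-TZVP//B3LYP-D3(BJ)/def2-SVP, in electronic energy in the gas phase, lowers the barrier, counted from the minimum at the reactant end of the path, by 4.0 kcal/mol.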